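The forecaster pictured one exchange across four centres on seeing `C=[C:6](C[C:7](=O)[C:5](C)=O)[NH2:9]>>C=[C:6](C[C:7](=O)[NH2:9])[C:5](C)=O`. In the reactant, C6 carries the amino nitrogen N9 and a double bond to a terminal methylene, and a further methylene carbon links C6 to the ketone carbon C7. C7 also bears C5, the carbonyl carbon of the acetyl group. In the product, N9 stands on C7 and C5 stands on C6. C5-C6 forms and C7-N9 forms, while C7-C5 breaks and C6-N9 breaks.

The forecaster reasoned that the nitrogen would swing from C6 to C7 and that the acetyl group would swing from C7 to C6 in the same motion. It reasoned that both moving atoms would have to be partly bonded to C6 and C7 at once in a tightly bent geometry. The forecaster judged that such a double migration would be costly without a supporting ring or metal. It expected the conjugation between C6 and N9 to be lost on the way, and it expected the diketone to be pulled out of planarity. The forecaster thought that neither group would move as readily as a classic migrating group, and it concluded that the barrier should carry this whole cost. The forecaster argued that N9 would lean toward the carbonyl carbon C7, and it expected the oxygen on C7 to accept the incoming electron density. It reasoned that the forming C7-N9 bond and the breaking C7-C5 bond would both stand between their bonded and nonbonded values. The forecaster assumed that bond making and bond breaking would be balanced, and it concluded that the transition state should lie centrally along the path.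

Energies are given in electronic energy at ωB97M-V/def2-TZVP//B3LYP-D3(BJ)/def2-SVP in the gas phase, unless something else is named, and a barrier is counted from the minimum at the reactant end of the path. Now the energy of the step. The calculation gives a barrier in electronic energy above the minimum at the reactant end of the path at ωB97M-V/def2-TZVP//B3LYP-D3(BJ)/def2-SVP in the gas phase that comes to 92.0 kcal/mol. The blind forecast of 55.0 kcal/mol for the barrier in electronic energy above the minimum at the reactant end of the path at ωB97M-V/def2-TZVP//B3LYP-D3(BJ)/def2-SVP in the gas phase came out 37.0 kcal/mol too low. Over the full step there is a -17.1 kcal/mol reaction energy in electronic energy between the minima at the two ends of the path at ωB97M-V/def2-TZVP//B3LYP-D3(BJ)/def2-SVP in the gas phase.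

The geometry comes next, and the carbon-carbon bond that breaks opens it: the optimised structures show C7-C5 at 1.55 Å at the reactant end of the path and C7-C5 at 2.38 Å at the transition state. The forecast of 2.10 Å for C7-C5 came out 0.28 Å too short. The new bond to nitrogen shows C7-N9 at 1.36 Å at the product end of the path and C7-N9 at 1.68 Å at the transition state. The forecast of 1.90 Å for C7-N9 came out 0.22 Å too long. The two other changing bonds have C5-C6 at 1.93 Å and C6-N9 at 1.49 Å.

The charges are IAO charges and the bond orders are of Wiberg's kind, in the IAO basis, at B3LYP-D3(BJ)/def2-SVP. Of the new bonds, the bond order of C7-N9 at the transition state, 0.64, is larger than that of C5-C6, 0.45. Of the old bonds, the bond order of C7-C5 at the transition state, 0.18, is smaller than that of C6-N9, 0.91. The migrating nitrogen carries -0.49 e on N9 at the reactant end of the path and -0.30 e on N9 at the transition state. The acetyl carbon carries 0.34 e on C5 at the reactant end of the path and 0.21 e on C5 at the transition state.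

How far has each bond come at the saddle point? C7-C5 has covered 80% of the way to its product bond order, and C7-N9 has covered 52% of the way to its product bond order. C5-C6 has covered 45% of the way to its product bond order, and C6-N9 has covered 21% of the way to its product bond order. In this calculation, the path runs in one stage. C7-C5 is further along than C6-N9 at the transition state. On average the four forming and breaking bonds stand at 49% of their change in bond order at the transition state, and the structure has a synchronicity of 0.77 at the transition state. The blind forecast that the transition state would be central holds: this is a central transition state.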